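`CC(C)(C)[C@@H:3]1[CH:7]=[CH:6][CH2:4][S:8]1(=O)=O`

Two bonds have to break here, C3-S8 and C4-S8, and both of them run to the sulfur S8. Three carbon-carbon bonds change their order as well. C3-C7 rises to a double bond. C6-C4 rises to a double bond. C7-C6 drops to a single bond.

Let us draw what carries these bonds. The reactant, `CC(C)(C)[C@@H:3]1[CH:7]=[CH:6][CH2:4][S:8]1(=O)=O`, is a five-membered ring of four carbons and one sulfur, and that sulfur holds two oxygens. We walk round the ring on the board: S8 is bonded to C3, C3 to C7, C7 to C6 through the ring's double bond, C6 to C4, and C4 back to S8. A tert-butyl group is attached to C3, and C4 is a methylene carbon.

At the other end of the path we have two molecules. One is the diene `[CH2:4]=[CH:6]/[CH:7]=[CH:3]/C(C)(C)C`, an open chain running C3, C7, C6, C4 with the tert-butyl group on C3. The other is sulfur dioxide, `O=[S:8]=O`, which takes S8 and its two oxygens.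

We put our questions on the board. How high is the barrier? Where along the path does the transition state lie? And do the two carbon-sulfur bonds go together, or does one go after the other?

Let us fix how we count. Barriers are counted from the minimum at the reactant end of the path; unless something else is named they are given in electronic energy, in the gas phase, at B3LYP-D3(BJ)/def2-SVP. And by bond order is meant the Wiberg bond order in the IAO basis, by charge the IAO charge.

We start at the reactant end, with our eyes on the two bonds to S8. In the calculation, 1% into the stretch of the path in which the bonds change, the electronic energy at B3LYP-D3(BJ)/def2-SVP in the gas phase stands at 3.9 kcal/mol above the minimum at the reactant end of the path; C3-S8 is 1.93 Å long (bond order 0.68), C4-S8 is 1.86 Å long (0.73).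

Now we go to the top of the climb. Where on the path do we find it? The transition state lies at 47% of the stretch of the path in which the bonds change, and judged by how far the bond changes have come, the transition state is central. In the computed profile the climb comes out as a barrier of 18.3 kcal/mol in electronic energy above the minimum at the reactant end of the path at B3LYP-D3(BJ)/def2-SVP in the gas phase. Right next to that comes a barrier of 31.0 kcal/mol in electronic energy above the minimum at the reactant end of the path at ωB97M-V/def2-TZVP//B3LYP-D3(BJ)/def2-SVP in the gas phase.

What of the two bonds to sulfur at this point? At the transition state, C3-S8 and C4-S8 are about equally far along. For each bond on its own, C3-S8 is half changed at 41% of the stretch of the path in which the bonds change, and C4-S8 is half changed at 45% of that stretch. And the profile as a whole? The path runs in one stage.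

Past the top we look at the same two bonds again, on the way down toward the diene and sulfur dioxide. The computed path tells us that 74% into the stretch of the path in which the bonds change, the electronic energy at B3LYP-D3(BJ)/def2-SVP in the gas phase stands at 12.5 kcal/mol above the minimum at the reactant end of the path; C3-S8 is 2.62 Å long (bond order 0.12), C4-S8 is 2.69 Å long (0.11).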